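`C[c:8]1[nH][c:3](=O)[nH:6][cH:5]1`

Student: What does an amino group on C5 do to the barrier of this ring contraction, and what goes along with the change at the transition state?

Tutor: Start with the structures as drawn. The hydrogen member is `C[c:8]1[nH][c:3](=O)[nH:6][cH:5]1`, a five-membered ring in which the carbonyl carbon C3 sits between two ring nitrogens, one of them N6. C8 bears a methyl group and is joined to C5, which in turn is joined to N6. The whole step reads `C[c:8]1[nH][c:3](=O)[nH:6][cH:5]1>>[H]/[N:6]=[CH:5]/[C:8]1(C)N[C:3]1=O`. C3-C8 forms, N6-C3 breaks, and what remains is a three-membered ring with the N6-C5 unit hanging outside it. The reacting atoms form a ring of four atoms at the transition state. The amino member, `C[c:8]1[nH][c:3](=O)[nH:6][c:5]1N`, differs in one place only: C5 carries an amino group where the other has hydrogen. C5 itself neither gains nor gives up a bond as drawn, but it stands directly between C8 and N6, next to one end of each changing bond.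

From the structures alone, the forecaster reasoned that the amino group would push electron density across to C8 in the manner of an enamine. It thought that C8 would then attack C3 as a better nucleophile. The forecaster argued that the amino group would also conjugate with the developing imine at C5 and N6, and that this help to the transition state should outweigh whatever the group does for the reactant. It therefore expected the amino member to have the lower barrier, by a moderate margin.

For the energies, the level is ωB97M-V/def2-TZVP//B3LYP-D3(BJ)/def2-SVP in the gas phase and the energies are given in electronic energy, unless something else is named; a barrier is counted from the minimum at the reactant end of the path. On the question of which member, the blind forecast that the amino member would have the lower barrier holds: the barrier in electronic energy above the minimum at the reactant end of the path at ωB97M-V/def2-TZVP//B3LYP-D3(BJ)/def2-SVP in the gas phase for the amino member, 74.2 kcal/mol, is lower than that for the hydrogen member, 85.4 kcal/mol. As for the size of the gap, the blind forecast of 4.0 kcal/mol for the gap by which the amino member would lie below the other, both barriers taken in electronic energy above the minimum at the reactant end of the path at ωB97M-V/def2-TZVP//B3LYP-D3(BJ)/def2-SVP in the gas phase, came out 7.2 kcal/mol too small. Stated directly, the barrier in electronic energy above the minimum at the reactant end of the path at ωB97M-V/def2-TZVP//B3LYP-D3(BJ)/def2-SVP in the gas phase of the amino member lies 11.2 kcal/mol below that of the hydrogen member.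

Now look at each transition state. Keep in mind that by bond order is meant the Wiberg bond order in the IAO basis, by charge the IAO charge, at B3LYP-D3(BJ)/def2-SVP. The amino group stands beside C8, and the bond to ask about is C3-C8. Here the share of its change in bond order that C3-C8 has made at the transition state of the hydrogen member, 24%, is smaller than that at the transition state of the amino member, 41%. The other neighbour of C5 is N6, with its bond N6-C3: the share of its change in bond order that N6-C3 has made at the transition state of the amino member, 71%, is smaller than that at the transition state of the hydrogen member, 83%. Within each member, at the transition state of the hydrogen member, N6-C3 is further along than C3-C8, and at the transition state of the amino member, N6-C3 is further along than C3-C8. On the position along the path, the transition state is central in both members. Among the charges, the charge on C3 at the transition state of the amino member, 0.52 e, is more negative than that at the transition state of the hydrogen member, 0.57 e, while the two members are about the same in the charge on N6 and the charge on C8, all at the transition state. At the far end of the step, the reaction energy in electronic energy between the minima at the two ends of the path at ωB97M-V/def2-TZVP//B3LYP-D3(BJ)/def2-SVP in the gas phase for the amino member, 41.5 kcal/mol, is lower than that for the hydrogen member, 54.5 kcal/mol.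

Which of these bond changes goes with the barrier in this pair?

In this pair the lower barrier in electronic energy above the minimum at the reactant end of the path at ωB97M-V/def2-TZVP//B3LYP-D3(BJ)/def2-SVP in the gas phase goes with the larger share of its change in bond order that C3-C8 has made at the transition state.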